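Bonds to make and break in `Clc1cccc[c:4]1[C:3](=[O:5])[N-:2][Cl:6]>>Clc1cccc[c:4]1[N:2]=[C:3]=[O:5].[Cl-:6]`: C4-N2 forms, C4-C3 breaks, N2-Cl6 breaks. C3-N2 rises to a double bond as well. As drawn, N2 carries the negative charge in the reactant, O5 stays on C3 throughout, and Cl6 leaves as chloride. The ring travels with C4 from C3 over to N2.

Now the one change. The member above is 2-chlorophenyl: its ring chlorine sits on the carbon next to C4, and C4 both gains and loses a bond. The partner is `[O:5]=[C:3]([N-:2][Cl:6])[c:4]1ccc(C(F)(F)F)cc1`, the 4-(trifluoromethyl)phenyl member, with the trifluoromethyl group across the ring from C4. Apart from that group, the two anions are drawn alike, and neither ring substituent stands on an atom that gains or loses a bond.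

Open questions for myself. What does the swap do to the barrier? How far has each bond at C4 come at the transition state? What about N2-Cl6? And where does each step end?

Energies need a convention: unless something else is named, an energy here is an electronic energy at ωB97M-V/def2-TZVP on geometries from B3LYP-D3(BJ)/ma-def2-SVP (with p functions on hydrogen) in a conductor-like polarizable continuum model of water, and a barrier is counted from the reactant at its lowest located minimum; the geometries were optimised in that medium too. Across the pair, going from the 4-(trifluoromethyl)phenyl member to the 2-chlorophenyl member lowers the barrier in electronic energy above the reactant at its lowest located minimum at ωB97M-V/def2-TZVP//B3LYP-D3(BJ)/ma-def2-SVP (with p functions on hydrogen) in a conductor-like polarizable continuum model of water by 2.2 kcal/mol, from 23.6 kcal/mol to 21.4 kcal/mol.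

On to the transition states, with one more convention: by bond order is meant the Wiberg bond order in the IAO basis, at B3LYP-D3(BJ)/ma-def2-SVP (with p functions on hydrogen). The swapped group is on the ring that holds C4. The bond to look at now is C4-C3, the link between that ring and C3. C4-C3 has covered 26% of the way to its product bond order at the transition state of the 2-chlorophenyl member, and C4-C3 has covered 31% of the way to its product bond order at the transition state of the 4-(trifluoromethyl)phenyl member.

What about the new bond at the same carbon, C4-N2? At the transition state of the 4-(trifluoromethyl)phenyl member, C4-C3 and C4-N2 are about equally far along.

Then the bond at N2 that breaks, N2-Cl6, taken against the two bonds at C4. N2-Cl6 is further along than C4-N2 at the transition state of the 4-(trifluoromethyl)phenyl member, and at the transition state of the 4-(trifluoromethyl)phenyl member, C4-C3 is less advanced than N2-Cl6. Same question for the other member: at the transition state of the 2-chlorophenyl member, C4-N2 is less advanced than N2-Cl6, and at the transition state of the 2-chlorophenyl member, N2-Cl6 is further along than C4-C3.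

Now the two side by side: the two members are about the same in the C4-N2 distance, the C4-C3 distance, the N2-Cl6 distance, the share of its change in bond order that C4-N2 has made and the share of its change in bond order that N2-Cl6 has made, all at the transition state. And where does each saddle point sit on the path? The transition state is central in both members.

Where the step ends: chloride plus `O=C=Nc1ccccc1Cl` for one member, chloride plus `O=C=Nc1ccc(C(F)(F)F)cc1` for the other. For these two ends, the reaction energy in electronic energy between the separate, relaxed molecules of the two sides at ωB97M-V/def2-TZVP//B3LYP-D3(BJ)/ma-def2-SVP (with p functions on hydrogen) in a conductor-like polarizable continuum model of water for the 2-chlorophenyl member, -36.1 kcal/mol, is lower than that for the 4-(trifluoromethyl)phenyl member, -34.6 kcal/mol.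

The calculation also has the barriers from the method used for the geometries: the barrier in electronic energy above the reactant at its lowest located minimum at B3LYP-D3(BJ)/ma-def2-SVP (with p functions on hydrogen) in a conductor-like polarizable continuum model of water for the 2-chlorophenyl member, 14.3 kcal/mol, is lower than that for the 4-(trifluoromethyl)phenyl member, 16.1 kcal/mol.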